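The drawing to start from is `C[S:7][O:6][C@H:4](c1c(F)c(F)c(F)c(F)c1F)[C:5]#[CH:9]>>C[S@@:7]([CH:9]=[C:5]=[CH:4]c1c(F)c(F)c(F)c(F)c1F)=[O:6]`. On the left, C4 carries one hydrogen and a pentafluorophenyl ring, and it is joined to O6 and to the alkyne carbon C5. Both ring carbons next to the point of attachment bear fluorine, as do the other three free ring positions. The alkyne runs from C5 to its end carbon C9, which bears one hydrogen. O6 is bonded to S7, and S7 carries a methyl group. The reacting atoms make up an open chain, S7, O6, C4, C5, C9, whose two ends are unbonded in the reactant. C4 is drawn as a stereocentre there.

In this one step C9-S7 forms and C4-O6 breaks, and at the transition state the reacting atoms form a ring of five atoms. C9-C5 drops from a triple to a double bond, C5-C4 rises to a double bond, and O6-S7 rises to a double bond. The product is an allene with sulfur on its end carbon C9: C5 now has a double bond on each side, C4 has no oxygen, and S7 bears C9 and a doubly bonded O6. The stereocentre drawn in the product is S7.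

The numbers of 35 reactions of our own computing, each, as drawn, a [2,3]-sigmatropic rearrangement of a propargylic sulfenate to an allenyl sulfoxide, stand together on a card (a summary in numbers, counted over reactions of one class) of this reaction's class; these reactions all start from a propargylic methanesulfenate with a group on the alkyne's end carbon or the carbon that bears oxygen, or a propargylic sulfenate with a group on the alkyne's end carbon and a CH2 group on sulfur. The level is ωB97M-V/def2-TZVP//B3LYP-D3(BJ)/def2-SVP in the gas phase, the energies are electronic, and a barrier counts from the minimum at the reactant end of the path. The card's median barrier is 22.0 kcal/mol, and eight of ten of its barriers lie between 15.6 kcal/mol and 23.9 kcal/mol. Tried on its own members, each left out in turn, the median of the others misses the calculated barrier by 1.9 kcal/mol on the mean; 74% of these estimates lie within two kcal/mol. For this reaction the estimate, the median of the other members, is 22.1 kcal/mol. This reaction's own calculation finds a barrier of 21.3 kcal/mol. Of the card's barriers eight in ten fill a range, and this one lies inside it. The estimate stands 0.8 kcal/mol too high, which is smaller than the 1.9 kcal/mol that the card errs by on the mean. At the saddle point, the card has C9-S7 between 2.08 Å and 2.57 Å in eight of ten reactions and estimates 2.31 Å; calculated: 2.62 Å; the card has C4-O6 between 1.77 Å and 1.97 Å in eight of ten reactions and estimates 1.92 Å; calculated: 1.93 Å.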